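`FC(F)(F)[C:5]1=[CH:3][CH:1]=[CH:7][C@H:8]1[SiH3:4]`

Si4-C5 has to be made and Si4-C8 has to be broken; the whole step as drawn is `FC(F)(F)[C:5]1=[CH:3][CH:1]=[CH:7][C@H:8]1[SiH3:4]>>FC(F)(F)[C@:5]1([SiH3:4])[CH:3]=[CH:1][CH:7]=[CH:8]1`. As drawn, from left to right, this step is a [1,5]-sigmatropic shift of a silyl group around a cyclopentadiene ring. Start with the reactant, `FC(F)(F)[C:5]1=[CH:3][CH:1]=[CH:7][C@H:8]1[SiH3:4]`. Walking round its five-membered carbon ring gives C5, C3, C1, C7, C8 and back to C5. The drawn double bonds are C5-C3 and C1-C7, and the single bond C3-C1 joins them. C7 is tied to C8 by the single bond C8-C7. C8 is the one saturated ring carbon: it carries one hydrogen and the silyl group, and that group is Si4 with three hydrogens on it. So the bond to be broken, Si4-C8, starts from that saturated carbon. C5 is the direct ring neighbour of C8 and the atom that receives silicon. As drawn, C5 is a doubly bonded ring carbon with no hydrogen, and it bears the trifluoromethyl group. C3, C1 and C7 each bear one hydrogen.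

Now the product, `FC(F)(F)[C:5]1([SiH3:4])[CH:3]=[CH:1][CH:7]=[CH:8]1`. Si4 sits on C5, with its three hydrogens still on it, so Si4-C5 is the new bond and Si4-C8 is lost. C5 has become the saturated ring carbon, and it bears two groups, silyl and trifluoromethyl, beside its two ring neighbours C3 and C8. C8 keeps its hydrogen and has given up silicon. The ring stays five-membered, and the same hydrogens stay on the same carbons. The ring bond between C5 and C8 is single on both sides of the arrow.

The double bonds have moved round the ring. C5-C3 drops to a single bond and C1-C7 drops to a single bond. C3-C1 rises to a double bond and C8-C7 rises to a double bond. Walking round the product ring from C5, the drawn double bonds are C3-C1 and C8-C7, joined by the single bond C1-C7. Counting up the changes: one bond forms, one bond breaks, and four ring bonds change their order. The silyl group is the only group that changes its place, from one ring carbon to its neighbour, and the trifluoromethyl group stays on C5, so in the product it shares that carbon with silicon.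

Counted from the minimum at the reactant end of the path, the energies are electronic, at B3LYP-D3(BJ)/def2-SVP in the gas phase; how far a bond has come is measured by the share made of its change in Wiberg bond order from end to end of the path. This step's barrier is 15.5 kcal/mol and its reaction energy +2.5 kcal/mol. The saddle point has Si4-C5 at 2.18 Å (bond order 0.40) and Si4-C8 at 2.16 Å (bond order 0.43). On the mean the two forming and breaking bonds have come 50% of their way at the saddle point; the 152 steps of its class computed alike show a median of 51%, eight of ten between 49% and 54%: this step lies at the lower edge of that span, within a point of its end. These steps split at their median reaction energy, +1.4 kcal/mol: the half with the lower reaction energies has its saddle points at a median of 50%, the other half at 52%: in this class the bonds have come less far at the saddle points of the steps with the lower reaction energies; this step is of the half with the higher reaction energies. Beside two other classes computed alike, from the most downhill on, each with its median reaction energy and the median of how far the bonds have come at its saddle points: a loss of carbon dioxide from a dioxazolone to an isocyanate (the Lossen type), 65 steps: -46.0 kcal/mol, 45%; a [2+2] cycloaddition of two ketenes to a 4-alkylidene beta-lactone (the diketene type), 251 steps: -30.8 kcal/mol, 33%; this step's class, 152 steps: +1.4 kcal/mol, 51%. Eight of ten or more of the steps of this step's class keep within 3 points of its median; allow for as much on a next step of the class; less far the lower that next step's reaction energy.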